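The reaction under discussion joins a diazo compound to a terminal alkyne, and the groups on the reacting atoms can be read straight from the drawings. In the diazo compound `CC(=O)[CH:5]=[N+:2]=[N-:3]`, C5 bears an acetyl group and one hydrogen and is bonded to N2, and N2 is bonded to the terminal nitrogen N3. In the ethoxycarbonyl alkyne `CCOC(=O)C[C:6]#[CH:1]`, C1 is the terminal carbon with its hydrogen, while C6 carries a methylene group, and that methylene carries the ethoxycarbonyl group. The reaction as drawn is `CC(=O)[CH:5]=[N+:2]=[N-:3].CCOC(=O)C[C:6]#[CH:1]>>CCOC(=O)C[C:6]1=[CH:1][C@@H:5](C(C)=O)[N:2]=[N:3]1`.

Two bonds form, C5-C1 and N3-C6, and the atoms C5, N2, N3, C6 and C1 end up in one ring of five atoms. C5-N2 drops to a single bond. C1-C6 is drawn as a triple bond in the alkyne and as a double bond in the ring. All four members share this scheme, with the same diazo compound, the same labels on the reacting atoms, and a ring of five reacting atoms at the transition state.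

What differs is the group on the methylene carbon next to C6. It stands outside the ring that forms, one carbon away from C6. In the ethoxycarbonyl member that group is an open-chain ester, joined through its carbonyl carbon. The other three members carry a ring: the 3-pyridyl member `C#CCc1cccnc1` has a ring of six atoms with one nitrogen, the oxazol-2-yl member `C#CCc1ncco1` has a ring of five atoms with one nitrogen and one oxygen, joined through the carbon between them, and the 3-furyl member `C#CCc1ccoc1` has a ring of five atoms with one oxygen. Grouped as drawn, the 3-pyridyl and oxazol-2-yl rings hold a nitrogen, the oxazol-2-yl and 3-furyl rings hold an oxygen, and the ethoxycarbonyl member alone has a carbonyl group beside the methylene.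

Two questions are open. How high is the barrier for each member, and which other quantity changes along with it from member to member?

Unless something else is named, an energy here is an electronic energy at ωB97M-V/def2-TZVP on geometries from B3LYP-D3(BJ)/def2-SVP in the gas phase and a barrier is counted from the separated molecules. Taking the ester beside the ring of six atoms, the barrier in electronic energy above the separated molecules at ωB97M-V/def2-TZVP//B3LYP-D3(BJ)/def2-SVP in the gas phase for the ethoxycarbonyl member, 15.4 kcal/mol, is lower than that for the 3-pyridyl member, 16.8 kcal/mol. The two rings of five atoms form the second pair: the barrier in electronic energy above the separated molecules at ωB97M-V/def2-TZVP//B3LYP-D3(BJ)/def2-SVP in the gas phase for the oxazol-2-yl member, 15.9 kcal/mol, is lower than that for the 3-furyl member, 17.0 kcal/mol. The calculation finds a range of 1.6 kcal/mol between the lowest and the highest value of the barrier in electronic energy above the separated molecules at ωB97M-V/def2-TZVP//B3LYP-D3(BJ)/def2-SVP in the gas phase in the series.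

The next quantity to set beside these barriers is the energy of the whole reaction. The first pair comes with a reaction energy for the ethoxycarbonyl member of -52.3 kcal/mol in electronic energy between the separate, relaxed molecules of the two sides at ωB97M-V/def2-TZVP//B3LYP-D3(BJ)/def2-SVP in the gas phase and a reaction energy for the 3-pyridyl member of -50.9 kcal/mol in electronic energy between the separate, relaxed molecules of the two sides at ωB97M-V/def2-TZVP//B3LYP-D3(BJ)/def2-SVP in the gas phase. The second pair comes with a reaction energy for the oxazol-2-yl member of -51.9 kcal/mol in electronic energy between the separate, relaxed molecules of the two sides at ωB97M-V/def2-TZVP//B3LYP-D3(BJ)/def2-SVP in the gas phase and a reaction energy for the 3-furyl member of -51.3 kcal/mol in electronic energy between the separate, relaxed molecules of the two sides at ωB97M-V/def2-TZVP//B3LYP-D3(BJ)/def2-SVP in the gas phase.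

How far apart do C5 and C1 stand at the transition state? The optimised structures have C5-C1 measuring 2.19 Å at the transition state of the ethoxycarbonyl member and C5-C1 measuring 2.20 Å at the transition state of the 3-pyridyl member. For the two remaining members they have C5-C1 measuring 2.19 Å at the transition state of the oxazol-2-yl member and C5-C1 measuring 2.20 Å at the transition state of the 3-furyl member.

Turning from geometry to the electrons, the charges are IAO charges and the bond orders are of Wiberg's kind, in the IAO basis, at B3LYP-D3(BJ)/def2-SVP. How far have the two new bonds come? Taking two of the members, on average the two forming bonds stand at 28% of their change in bond order at the transition state of the ethoxycarbonyl member, and on average the two forming bonds stand at 28% of their change in bond order at the transition state of the 3-furyl member.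

C1 is the terminal alkyne carbon, and its charge is the next quantity to ask about. The computed structures carry a charge of -0.22 e on C1 at the transition state of the ethoxycarbonyl member and a charge of -0.24 e on C1 at the transition state of the 3-pyridyl member. The remaining pair carries a charge of -0.22 e on C1 at the transition state of the oxazol-2-yl member and a charge of -0.24 e on C1 at the transition state of the 3-furyl member.

How evenly do the two new bonds change? The first pair stands at a synchronicity of 0.88 at the transition state of the ethoxycarbonyl member and a synchronicity of 0.89 at the transition state of the 3-pyridyl member. The second pair stands at a synchronicity of 0.88 at the transition state of the oxazol-2-yl member and a synchronicity of 0.90 at the transition state of the 3-furyl member.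

As for the place of the saddle point on the path, the transition state is early in all four members.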